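`Br[C:6]#[N+:7][O-:5].C/[CH:8]=[CH:9]\c1cccc(Cl)c1`

We begin with the ring of five atoms in which the bonds change, C6, N7, O5, C9 and C8, as they stand in `Br[C:6]#[N+:7][O-:5].C/[CH:8]=[CH:9]\c1cccc(Cl)c1>>C[C@@H:8]1[C:6](Br)=[N:7][O:5][C@@H:9]1c1cccc(Cl)c1`. The step drawn here, read from left to right, is a 1,3-dipolar cycloaddition of a nitrile oxide to an alkene.

Let us read the left side. C6 carries the bromine and is joined to N7 by a triple bond, N7 bears the positive formal charge, and O5 on N7 bears the negative one. In the other partner, C8 carries the methyl group, C9 carries the chlorinated aryl ring, and these two carbons share a double bond. Two new bonds form, C6-C8 and O5-C9, and the ring closes. C8-C9 drops to a single bond. In the product, C6-N7 is drawn as a double bond.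

How high is the saddle point between these two ends? From which starting point do we count it, and how far does the number move when the same structures go to another level?

We need a convention for our energies: unless something else is named, an energy here is an electronic energy at ωB97M-V/def2-TZVP on geometries from B3LYP-D3(BJ)/def2-SVP in the gas phase and a barrier is counted from the separated molecules. The saddle point carries an 11.5 kcal/mol barrier above the separated molecules, in electronic energy at ωB97M-V/def2-TZVP//B3LYP-D3(BJ)/def2-SVP in the gas phase.

The partners can also meet in a complex at the reactant end of the path, a minimum of its own. From that minimum, the same saddle point carries a 17.8 kcal/mol barrier above the complex of the two partners, in electronic energy at ωB97M-V/def2-TZVP//B3LYP-D3(BJ)/def2-SVP in the gas phase.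

How far apart do the two zeros lie for the level of the geometries? Counted from the complex of the two partners the barrier in electronic energy at B3LYP-D3(BJ)/def2-SVP in the gas phase is 7.9 kcal/mol higher than counted from the separated molecules. The depth of the complex is no sharp number here: in a double-zeta basis close partners borrow each other's basis functions, and that lowers both the complex and the transition state by a few kcal/mol against the separated molecules.

Now we leave every structure where it is and change only the way its energy is evaluated. What does each level give? Side by side, the barrier in electronic energy above the separated molecules in the gas phase, always with the saddle point and the minima on both sides as optimised at B3LYP-D3(BJ)/def2-SVP, comes to 6.0 kcal/mol at B3LYP-D3(BJ)/def2-SVP, 3.5 kcal/mol at B3LYP-D3(BJ)/6-31G(d), 8.7 kcal/mol at PBE0-D3(BJ)/def2-TZVP and 11.5 kcal/mol at ωB97M-V/def2-TZVP.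

We can also read each shift against the level of the geometries. Set against B3LYP-D3(BJ)/def2-SVP, B3LYP-D3(BJ)/6-31G(d)//B3LYP-D3(BJ)/def2-SVP lowers the barrier, counted from the separated molecules, by 2.5 kcal/mol; both barriers are in electronic energy in the gas phase. In the same way, set against B3LYP-D3(BJ)/def2-SVP, PBE0-D3(BJ)/def2-TZVP//B3LYP-D3(BJ)/def2-SVP raises the barrier, counted from the separated molecules, by 2.7 kcal/mol; both barriers are in electronic energy in the gas phase.

Where does the step lead? It ends in the ring `C[C@@H]1C(Br)=NO[C@@H]1c1cccc(Cl)c1`. The step shows a -41.6 kcal/mol reaction energy between the minima at the two ends of the path, in electronic energy at B3LYP-D3(BJ)/def2-SVP in the gas phase. The step has a -51.4 kcal/mol reaction energy between the minima at the two ends of the path, in electronic energy at ωB97M-V/def2-TZVP//B3LYP-D3(BJ)/def2-SVP in the gas phase.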